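A: The forecaster thought of silicon first when it saw the structures.

B: Which structures?

A: The step as drawn is `C[C:2](=[O:4])[N:6](C1OCCO1)[SiH3:1]>>C/[C:2]([O:4][SiH3:1])=[N:6]\C1OCCO1`.

B: So silicon starts on N6, and O4 is the carbonyl oxygen on C2?

A: Yes. N6 carries Si1, C2 and a carbon of the dioxolane ring, a five-membered ring with two oxygens. C2 carries a methyl group and O4. Silicon carries three hydrogens.

A: As drawn, from left to right, this step is a 1,3-shift of a silyl group from nitrogen to oxygen.

B: Which bonds have to change?

A: Si1-O4 forms and Si1-N6 breaks. C2-O4 drops to a single bond, and N6-C2 rises to a double bond.

B: What did the forecaster make of silicon?

A: The forecaster reasoned that silicon would tolerate an extra partial bond. It pictured Si1 bound to N6 and O4 at once at the transition state, with both bonds stretched and neither broken.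

B: And the groups around the reacting atoms?

A: The forecaster judged the methyl group and the dioxolane ring to be spectators. It thought the hydrogens on silicon would offer small resistance to the tight geometry.

B: Where would the cost come from, then?

A: The forecaster argued that the price would be a partial disruption of the amide, together with the closing of a small ring through Si1, N6, C2 and O4.

B: And the place of the saddle point on the path?

A: The forecaster expected reactant and product to lie close in energy, so it concluded that the transition state should be central.

B: What about the two changing distances?

A: It expected them to be nearly equal. It reasoned that the intrinsic length of a silicon-oxygen bond would leave Si1-O4 the shorter one.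

B: Now the calculation. How high is the climb?

A: Barriers are counted from the reactant at its lowest located minimum; unless something else is named they are given in electronic energy, in the gas phase, at M06-2X/def2-TZVP//B3LYP-D3(BJ)/def2-SVP. The calculation gives the step a 13.1 kcal/mol barrier in electronic energy above the reactant at its lowest located minimum at M06-2X/def2-TZVP//B3LYP-D3(BJ)/def2-SVP in the gas phase. The blind forecast of 24.0 kcal/mol for the barrier in electronic energy above the reactant at its lowest located minimum at M06-2X/def2-TZVP//B3LYP-D3(BJ)/def2-SVP in the gas phase came out 10.9 kcal/mol too high.

B: What separates the two sides of the step?

A: For the whole step the calculation has a 1.9 kcal/mol reaction energy in electronic energy between the separate, relaxed molecules of the two sides at M06-2X/def2-TZVP//B3LYP-D3(BJ)/def2-SVP in the gas phase.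

B: What does the saddle point look like?

A: The charges are IAO charges and the bond orders are of Wiberg's kind, in the IAO basis, at B3LYP-D3(BJ)/def2-SVP. The optimised structure has a single imaginary frequency of 282i cm-1. Si1-O4 makes up 56% of the stretching of the two forming and breaking bonds in the imaginary mode, and Si1-N6 makes up 44% of the stretching of the two forming and breaking bonds in the imaginary mode.

B: Take the nitrogen side of the migrating silicon.

A: The path runs from an Si1-N6 distance of 1.80 Å at the reactant end of the path to an Si1-N6 distance of 2.03 Å at the transition state. The forecast of 2.05 Å for Si1-N6 came out 0.02 Å too long, which counts as a hit.

B: And the oxygen side?

A: The calculation pairs an Si1-O4 distance of 1.72 Å at the product end of the path with an Si1-O4 distance of 1.94 Å at the transition state. The forecast of 2.00 Å for Si1-O4 came out 0.06 Å too long, which counts as a hit.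

B: How do the charges run?

A: The silicon atom goes from a charge of 0.74 e on Si1 at the reactant end of the path to a charge of 0.77 e on Si1 at the transition state. The nitrogen atom goes from a charge of -0.46 e on N6 at the reactant end of the path to a charge of -0.41 e on N6 at the transition state. The oxygen atom goes from a charge of -0.47 e on O4 at the reactant end of the path to a charge of -0.51 e on O4 at the transition state.

B: And beyond distances and charges?

A: The saddle point has a bond order of 0.45 for Si1-O4 and a bond order of 0.47 for Si1-N6. The two bonds to C2 stand with a bond order of 1.50 for N6-C2 and a bond order of 1.33 for C2-O4.

B: How does the path divide up?

A: Along the path the bonds change in one stage. Si1-O4 stands at 58% of its change in bond order at the transition state, and Si1-N6 stands at 45% of its change in bond order. On average the two forming and breaking bonds stand at 52% of their change in bond order. The blind forecast that the transition state would be central holds: the saddle point is central.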